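`[CH:2]#[N+:5][S-:8].C[C:3](C)=[CH:7]c1c(F)c(F)c(F)c(F)c1F>>C[C:3]1(C)[S:8][N:5]=[CH:2][C@@H:7]1c1c(F)c(F)c(F)c(F)c1F`

`[CH:2]#[N+:5][S-:8].C[C:3](C)=[CH:7]c1ccncc1>>C[C:3]1(C)[S:8][N:5]=[CH:2][C@@H:7]1c1ccncc1`

Each of the two reactions drawn here, read from left to right, is a 1,3-dipolar cycloaddition of a nitrile sulfide to an alkene.

The pentafluorophenyl member and the 4-pyridyl member share one partner, the nitrile sulfide, a chain of three heavy atoms: C2 carries a hydrogen and a triple bond to N5, and N5 is joined to S8, with a positive formal charge drawn on N5 and a negative one on S8. The alkene is built alike in both members: C3 carries two methyl groups and a double bond to C7, and C7 carries one hydrogen and a ring.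

Two bonds form in each reaction, C2-C7 and S8-C3, and no atom leaves either molecule. C7-C3 drops to a single bond, and the triple bond C2-N5 ends as a double bond. The link between sulfur and nitrogen stays in place.

The one group that changes is the ring on C7. In the pentafluorophenyl member it is a benzene ring with fluorine on all five free positions. In the 4-pyridyl member it is a pyridine ring, joined through the carbon opposite its ring nitrogen, with hydrogen on the other four carbons. This group sits directly on C7, an atom that gains a bond to C2, and its own ring is drawn alike on both sides of the reaction.

Each product is a five-membered ring made of C3, S8, N5, C2 and C7. In it, C3 holds the two methyl groups, N5 and C2 share the double bond, and C7 holds its hydrogen and the ring as a stereocentre.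

The energies at both levels rest on the geometries optimised at B3LYP-D3(BJ)/def2-SVP; the zero of both barriers is the separated molecules; electronic energy and the gas phase apply to every barrier here; which barrier is the lower is said only for gaps over 1.0 kcal/mol.

The barriers at B3LYP-D3(BJ)/def2-SVP are 6.0 kcal/mol for the pentafluorophenyl member and 5.2 kcal/mol for the 4-pyridyl member: 0.8 kcal/mol apart, and so too close to call.

At ωB97M-V/def2-TZVP one finds a barrier of 11.6 kcal/mol for the pentafluorophenyl member and of 10.0 kcal/mol for the 4-pyridyl member; between the two lies a gap of 1.6 kcal/mol, the 4-pyridyl member being the lower.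

With the change of level the pentafluorophenyl member's barrier moves by +5.6 kcal/mol and the 4-pyridyl member's by +4.8 kcal/mol; taken as the 4-pyridyl member's barrier less the pentafluorophenyl member's, the gap is -0.8 kcal/mol at B3LYP-D3(BJ)/def2-SVP and -1.6 kcal/mol at ωB97M-V/def2-TZVP, a move of 0.8 kcal/mol.

For the 522 pairs counted in this class, which 364 reactions make up, the same change of level moves a barrier by 5.1 kcal/mol in the median and a pair's gap by 0.4 kcal/mol, sizes without sign; eight of ten gaps move by 0.8 kcal/mol or less; where the gap is called at B3LYP-D3(BJ)/def2-SVP, in 284 pairs, the order holds at ωB97M-V/def2-TZVP in 243, turns in none and is too close to call in 41; the count takes in this pair too.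

When a further pair of the class is taken up, the estimate of the gap at ωB97M-V/def2-TZVP is the gap at B3LYP-D3(BJ)/def2-SVP, to within 0.8 kcal/mol in eight cases of ten; a barrier by itself moves by 5.1 kcal/mol in the median, at least twice as far as a gap (0.4 kcal/mol); these numbers leave aside how near either level comes to the truth.

Here the gap moves by 0.8 kcal/mol, which is within the allowance of 0.8 kcal/mol; at B3LYP-D3(BJ)/def2-SVP the two are too close to call; at ωB97M-V/def2-TZVP the 4-pyridyl member has the lower barrier.

How often such an estimate holds was counted on some computed cases of the class; for further cases it may hold less often.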